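`Fc1c(F)c(F)c(C[C:2]#[CH:6])c(F)c1F.C[S:3][OH:5]`

I start with the alkyne. C6 is the terminal carbon and carries its own hydrogen. C2 is the inner carbon, and it bears a methylene group that leads to a benzene ring with five fluorine atoms. Now the other molecule. S3 carries a methyl group and O5, and O5 carries H5. I write the step down as drawn: `Fc1c(F)c(F)c(C[C:2]#[CH:6])c(F)c1F.C[S:3][OH:5]>>C[S@:3](/[CH:6]=[CH:2]/Cc1c(F)c(F)c(F)c(F)c1F)=[O:5]`. As drawn, from left to right, this step is a syn addition of a sulfenic acid to an alkyne over five centres, giving the vinyl sulfoxide.

I read the changes off the two sides. C2-H5 forms. C6-S3 forms. O5-H5 breaks. C2-C6 drops to a double bond. S3-O5 rises to a double bond. That settles the atoms, and the energy questions remain. How high is the saddle point of this step? From which starting point do I count it? What happens to the number when the level changes?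

I need a convention before I quote anything. The setting, unless another is named: electronic energy, ωB97M-V/def2-TZVP//B3LYP-D3(BJ)/def2-SVP, the gas phase; a barrier is measured from the separated molecules. For this step the calculation finds a 14.6 kcal/mol barrier in electronic energy above the separated molecules at ωB97M-V/def2-TZVP//B3LYP-D3(BJ)/def2-SVP in the gas phase.

That answers the height from one zero. The two molecules also form a complex at the reactant end of the path. That minimum is a starting point of its own. The same saddle point carries a 22.8 kcal/mol barrier in electronic energy above the complex of the two partners at ωB97M-V/def2-TZVP//B3LYP-D3(BJ)/def2-SVP in the gas phase.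

Now I want the gap between the two zeros at the level of the geometries themselves. Counted from the complex of the two partners the barrier in electronic energy at B3LYP-D3(BJ)/def2-SVP in the gas phase is 12.8 kcal/mol higher than counted from the separated molecules. One caution: in a basis of this size each partner borrows the other's basis functions once the two are close, which lowers the complex and the transition state by a few kcal/mol against the separated molecules (basis-set superposition).

I move on to the second question and keep one zero from here. The structures stay fixed, and only the level of the energy changes. What does each level give? On the geometries optimised at B3LYP-D3(BJ)/def2-SVP, the saddle point's and those of the minima on both sides, the barrier in electronic energy above the separated molecules in the gas phase comes to 8.2 kcal/mol at B3LYP-D3(BJ)/def2-SVP, 17.3 kcal/mol at M06-2X/6-311+G(d,p), 17.3 kcal/mol at ωB97X-D/6-311+G(d,p), 14.7 kcal/mol at ωB97X-D/def2-TZVP and 14.6 kcal/mol at ωB97M-V/def2-TZVP.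

I take the shifts against the level of the geometries one at a time. Going from B3LYP-D3(BJ)/def2-SVP to M06-2X/6-311+G(d,p)//B3LYP-D3(BJ)/def2-SVP, in electronic energy in the gas phase, raises the barrier, counted from the separated molecules, by 9.1 kcal/mol. Next, going from B3LYP-D3(BJ)/def2-SVP to ωB97X-D/6-311+G(d,p)//B3LYP-D3(BJ)/def2-SVP, in electronic energy in the gas phase, raises the barrier, counted from the separated molecules, by 9.1 kcal/mol. Then, going from B3LYP-D3(BJ)/def2-SVP to ωB97X-D/def2-TZVP//B3LYP-D3(BJ)/def2-SVP, in electronic energy in the gas phase, raises the barrier, counted from the separated molecules, by 6.5 kcal/mol.

One question is left: where does the step lead? It ends at the vinyl sulfoxide `C[S@@](=O)/C=C/Cc1c(F)c(F)c(F)c(F)c1F`. I note a -23.7 kcal/mol reaction energy in electronic energy between the minima at the two ends of the path at ωB97M-V/def2-TZVP//B3LYP-D3(BJ)/def2-SVP in the gas phase. I add a -14.2 kcal/mol reaction energy in electronic energy between the minima at the two ends of the path at B3LYP-D3(BJ)/def2-SVP in the gas phase.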